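The forecaster saw the structures, the bonds that change, the level and the medium, and it saw no number of the calculation. The reaction before it was `O=C1CC[N+:5](=[CH2:7])[N-:3]1.CC(C)O[CH:4]=[CH2:8]>>CC(C)O[C@@H:4]1[N:3]2C(=O)CC[N:5]2[CH2:7][CH2:8]1`. The step drawn here, read from left to right, is a 1,3-dipolar cycloaddition of an azomethine imine to an alkene. Partner A is `[CH2:7]=[N+:5]1CCC(=O)[N-:3]1`, which bears N3, N5 and C7, and partner B is `[CH2:8]=[CH:4]OC(C)C`, which bears C4 and C8. The ring of partner A holds five atoms, among them a carbonyl carbon and two nitrogen atoms. In that ring N5 carries the formal positive charge and is double bonded to C7, which lies outside the ring. N3 carries the formal negative charge and is bonded to N5 and to the carbonyl carbon. In partner B an isopropoxy group stands on C4, and C4 is double bonded to C8, the methylene end. Read off the drawing, C7-C8 and N3-C4 are the two bonds that form. C7-N5 drops to a single bond, and so does C8-C4. The new ring joins C7, C8, C4, N3 and N5, and the product is bicyclic.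

The forecaster reasoned that C7 would be the electrophilic end of the dipole and that N3 would be its nucleophilic end. It argued that the alkoxy oxygen should push electron density onto C8. It thought that the step should feel like an attack of partner B on C7 and less like a symmetric closure. The transition state should therefore be lopsided, with C7-C8 ahead and N3-C4 still long. It guessed a length for C7-C8 and a greater one for N3-C4. The forecaster inferred its barrier from this match of partner B with the cationic end of partner A. It also reasoned that the complex of the two partners would already have gained some attraction. The forecaster concluded that the transition state would be early, because N3-C4 would still be long there.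

The energy profile is the first matter to settle. Energies are given in electronic energy at ωB97M-V/def2-TZVP//B3LYP-D3(BJ)/def2-SVP in the gas phase and a barrier is counted from the complex of the two partners, unless something else is named. Along the path the bonds change in one stage, and the transition state on it has a single imaginary frequency of 324i cm-1. The calculation places the climb at a barrier of 13.3 kcal/mol at ωB97M-V/def2-TZVP//B3LYP-D3(BJ)/def2-SVP in the gas phase, in electronic energy, above the complex of the two partners. The blind forecast of 12.0 kcal/mol for the barrier in electronic energy above the complex of the two partners at ωB97M-V/def2-TZVP//B3LYP-D3(BJ)/def2-SVP in the gas phase lies 1.3 kcal/mol under the calculated value and counts as a hit. Over the whole step the calculation records a reaction energy of -38.7 kcal/mol at ωB97M-V/def2-TZVP//B3LYP-D3(BJ)/def2-SVP in the gas phase, in electronic energy, between the minima at the two ends of the path.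

The geometry of the two forming bonds comes next. The optimised structure has C7-C8 at 2.15 Å at the transition state. The forecast of 2.10 Å for C7-C8 is 0.05 Å shorter than the calculated value and counts as a hit. The other forming bond stands at N3-C4 at 2.45 Å. The forecast of 2.60 Å for N3-C4 is 0.15 Å longer than the calculated value and counts as a hit. The closed product has C7-C8 at 1.54 Å at the product end of the path and N3-C4 at 1.45 Å.

The orbital energies of the two partners are the following measure. Partner A has the HOMO of partner A at -6.2 eV at B3LYP-D3(BJ)/def2-SVP and the LUMO of partner A at -1.7 eV at B3LYP-D3(BJ)/def2-SVP. Partner B has the HOMO of partner B at -6.1 eV at B3LYP-D3(BJ)/def2-SVP and the LUMO of partner B at 0.8 eV at B3LYP-D3(BJ)/def2-SVP. The gap from the HOMO of partner B to the LUMO of partner A at B3LYP-D3(BJ)/def2-SVP, 4.4 eV, is smaller than the gap from the HOMO of partner A to the LUMO of partner B at B3LYP-D3(BJ)/def2-SVP, 7.0 eV.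

The electrons and the bonds remain to be described. By bond order is meant the Wiberg bond order in the IAO basis, by charge the IAO charge, at B3LYP-D3(BJ)/def2-SVP. Partner B has given up 0.15 e of charge at the transition state, and partner A has taken up 0.15 e of charge at the transition state. The methylene end of partner A has -0.21 e on C7 at the reactant end of the path, then -0.14 e on C7 at the transition state. The carbon that bears the isopropoxy group has 0.08 e on C4 at the reactant end of the path, then 0.13 e on C4 at the transition state. The forming bonds show a C7-C8 bond order of 0.40 and an N3-C4 bond order of 0.18. The two bonds drawn double in the partners show a C7-N5 bond order of 1.39 and a C8-C4 bond order of 1.48. C7-C8 has covered 40% of the way to its product bond order, and N3-C4 has covered 18% of the way to its product bond order. On average the two forming bonds stand at 29% of their change in bond order. Of the stretching of the two forming bonds in the imaginary mode, C7-C8 makes up 84%. The blind forecast that the transition state would be early holds: the transition state is early.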